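`N#C[C:9]1(C#N)[CH2:4][N:5]1c1ccccc1>>N#C[C-:9](C#N)[N+:5](c1ccccc1)=[CH2:4]`

`N#C[C:9]1(C#N)[CH2:4][N:5]1c1ccncc1>>N#C[C-:9](C#N)[N+:5](c1ccncc1)=[CH2:4]`

The two reactions drawn here belong to one class: read from left to right, each is a ring opening of an aziridine to an azomethine ylide.

Same in both reactions: an aziridine, a three-membered ring of one nitrogen and two carbons, with two cyano groups on one of those carbons. Labels for my later self: C9 is the ring carbon with the two cyano groups, C4 is the ring methylene, N5 is the ring nitrogen. The phenyl member and the 4-pyridyl member go through the same bond change. C9-C4 breaks, and no new bond forms between atoms that were apart. N5-C4 rises to a double bond. Each product is an open chain: C4 is a methylene end double-bonded to N5, N5 carries a formal plus charge, and C9 carries a formal minus charge, still attached to N5 and still holding both cyano groups. The one thing that is changed is the group on N5. In the phenyl member it is a phenyl ring; in the 4-pyridyl member it is the same kind of ring with a nitrogen in place of the carbon opposite the attachment point. Either way, that group sits directly on a reacting atom, N5, and stays there in the product.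

All barriers here are electronic energies in the gas phase; the energies at both levels rest on the geometries optimised at B3LYP-D3(BJ)/def2-SVP; two barriers that lie 1.0 kcal/mol or less apart count as too close to call; both members' barriers are counted from the reactant at its lowest located minimum.

For the phenyl member the barrier at B3LYP-D3(BJ)/def2-SVP is 24.3 kcal/mol, for the 4-pyridyl member it is 25.2 kcal/mol; at 0.9 kcal/mol apart the two are too close to call.

The phenyl member comes to a barrier of 32.3 kcal/mol at ωB97M-V/def2-TZVP, the 4-pyridyl member to one of 33.5 kcal/mol, a gap of 1.2 kcal/mol with the phenyl member as the lower.

The barriers move by +8.0 kcal/mol for the phenyl member and by +8.3 kcal/mol for the 4-pyridyl member between B3LYP-D3(BJ)/def2-SVP and ωB97M-V/def2-TZVP; the gap between the two, counted as the 4-pyridyl member's barrier less the phenyl member's, changes from +0.9 kcal/mol to +1.2 kcal/mol, by 0.3 kcal/mol.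

Across 90 counted pairs of 50 reactions in this class, barriers move by 8.2 kcal/mol in the median, gaps by 0.2 kcal/mol, each taken without its sign; in eight of ten pairs the gap moves by 0.3 kcal/mol at most; of the 16 pairs whose gap is called at B3LYP-D3(BJ)/def2-SVP, the order is kept at ωB97M-V/def2-TZVP by 16, turned round by none and too close to call for none; this pair is among those counted.

For a further pair of this class, carry the gap over from B3LYP-D3(BJ)/def2-SVP to ωB97M-V/def2-TZVP unchanged and allow 0.3 kcal/mol, which covers eight cases of ten; a barrier by itself moves by 8.2 kcal/mol in the median, at least twice as far as a gap (0.2 kcal/mol); what is counted is how the change of level carries through a pair, not the error of either level.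

With 0.3 kcal/mol, the move of this pair's gap lies within the 0.3 kcal/mol that eight of ten keep; the order of the two is too close to call at B3LYP-D3(BJ)/def2-SVP and called at ωB97M-V/def2-TZVP, with the phenyl member the lower.

How often such an estimate holds was counted on some computed cases of the class; for further cases it may hold less often.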